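Take this reaction with me: `COC(=O)[C:9](=[CH2:8])/[CH:5]=[CH:2]/COC/[CH:7]=[CH:6]/C>>COC(=O)[C:9]1=[CH:5][C@@H:2]2COC[C@@H:7]2[C@@H:6](C)[CH2:8]1`. What sits on the reacting atoms? Start at C9: it carries the methyl ester group and a double bond to C8, a methylene end. C9 is also joined to C5, and C5 is doubly bonded to C2, so four carbons in a row, C8, C9, C5 and C2, make up a conjugated diene with the ester group on an inner carbon. C5 carries only a hydrogen as its substituent. C2, the other end of the diene, carries the chain: a methylene group, an ether oxygen, a second methylene group, and then C7. C7 is doubly bonded to C6, and C6 bears a methyl group. Both C5-C2 and C6-C7 are drawn trans. So you are looking at one molecule that holds a diene and a further double bond, three atoms apart along a chain.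

What can these two units do to each other? Look at the product. C8-C6 is a new bond, and C2-C7 is a new bond. Walk around the carbons C8, C9, C5, C2, C7 and C6 and you have a six-membered ring. Does a second ring appear? Yes: the chain between C2 and C7 closes a five-membered ring of four carbons and the oxygen, and the two rings share C2-C7. What happens to the old double bonds? C8-C9 drops to a single bond, C5-C2 drops to a single bond, and C6-C7 drops to a single bond. C9-C5 rises to a double bond, so the ester group now stands on a ring double bond. The methyl group stays on C6. All six changes belong to the same step, and the product as drawn has defined stereocentres at C2, C7 and C6.

How high is the barrier of this step? No structure was relaxed in a solvent: each number there rests on single points at the gas-phase geometries and is set against the gas phase; energies are electronic, at B3LYP-D3(BJ)/def2-SVP, the barrier counted from the minimum at the reactant end of the path; 0.5 kcal/mol or less counts as about the same. For this ring closure the calculation finds a barrier of 17.6 kcal/mol in the gas phase. In acetonitrile the conductor-like model lowers the barrier by 0.5 kcal/mol and SMD lowers it by 0.2 kcal/mol: both count as about the same as in the gas phase. In toluene the conductor-like model lowers the barrier by 0.2 kcal/mol and SMD leaves it unchanged to the tenth of a kcal/mol: both count as about the same as in the gas phase. Between the two solvents in the conductor-like model the barrier differs by 0.3 kcal/mol, which counts as about the same. Charges are IAO charges. The labelled atoms are C8, C9, C5 and C2 of the diene and C7 and C6 of the other double bond; at them C8-C6 and C2-C7 form, C9-C5 rises to a double bond, and C8-C9, C5-C2 and C6-C7 drop to single bonds. At the transition state the labelled atoms bear about as much charge, signs aside, as at the reactant end of the path. Take 100 steps computed alike whose labelled atoms bear about as much charge, signs aside, at the transition state: acetonitrile in the conductor-like model lowers the barrier in 46 of them, leaves it about the same in 36 and raises it in 18; this step is among the 36 with about the same barrier; in SMD acetonitrile leaves this step's barrier about the same.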